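`Cl[C:2]#[N+:4][O-:8].O=C1C=CC(=O)[CH:6]=[C:7]1Br`

Let us start with the bonds. C2-C6 forms, and O8-C7 forms; these are the two new bonds, and nothing is marked as breaking. Here is the whole step as drawn: `Cl[C:2]#[N+:4][O-:8].O=C1C=CC(=O)[CH:6]=[C:7]1Br>>O=C1C=CC(=O)[C@@H:6]2[C:2](Cl)=[N:4][O:8][C@:7]12Br`.

On one side we have `Cl[C:2]#[N+:4][O-:8]`, a chain of three reacting atoms in which C2 carries the chlorine, N4 holds the formal positive charge and O8 the formal negative one. On the other side we have `O=C1C=CC(=O)[CH:6]=[C:7]1Br`, a six-membered ring with two carbonyl groups, where C6 bears a hydrogen and C7 bears the bromine. C2 goes to C6, O8 goes to C7. C2-N4 is drawn triple in the reactant and double in the product. C6-C7 drops to a single bond. In the product `O=C1C=CC(=O)[C@@H:6]2[C:2](Cl)=[N:4][O:8][C@:7]12Br` both formal charges are gone, and C7 has become a carbon with four different neighbours, bromine and O8 among them.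

At the saddle point the reacting atoms C2, N4, O8, C7 and C6 form a ring of five atoms. We found that saddle point, and the minima on both sides of it, at B3LYP-D3(BJ)/def2-SVP in the gas phase, and we keep those structures for everything that comes now.

What do we want to know? How high is the barrier at the level of the geometries? What do the other levels give on these same structures? And what does the dispersion term do here?

Before any energy goes on the board, our convention: what follows is electronic energy at B3LYP-D3(BJ)/def2-SVP in the gas phase wherever nothing else is named, with each barrier counted from the separated molecules.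

We begin at home, where we obtain a 1.5 kcal/mol barrier in electronic energy above the separated molecules at B3LYP-D3(BJ)/def2-SVP in the gas phase. Next we leave the dispersion term out and find a 10.3 kcal/mol barrier in electronic energy above the separated molecules at B3LYP/def2-SVP//B3LYP-D3(BJ)/def2-SVP in the gas phase. Then we change to the next level in the row and get a 1.8 kcal/mol barrier in electronic energy above the separated molecules at PBE0-D3(BJ)/def2-SVP//B3LYP-D3(BJ)/def2-SVP in the gas phase. The fourth entry on the board is a 6.5 kcal/mol barrier in electronic energy above the separated molecules at ωB97X-D/def2-SVP//B3LYP-D3(BJ)/def2-SVP in the gas phase. The fifth level, which also has its own basis set, yields a 6.7 kcal/mol barrier in electronic energy above the separated molecules at ωB97M-V/def2-TZVP//B3LYP-D3(BJ)/def2-SVP in the gas phase.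

Now the reaction energies, in the same order. The geometries' own level has a reaction energy of -43.1 kcal/mol in electronic energy between the separate, relaxed molecules of the two sides at B3LYP-D3(BJ)/def2-SVP in the gas phase. With the dispersion term left out we read a reaction energy of -35.2 kcal/mol in electronic energy between the separate, relaxed molecules of the two sides at B3LYP/def2-SVP//B3LYP-D3(BJ)/def2-SVP in the gas phase. After that comes a reaction energy of -49.1 kcal/mol in electronic energy between the separate, relaxed molecules of the two sides at PBE0-D3(BJ)/def2-SVP//B3LYP-D3(BJ)/def2-SVP in the gas phase. Then we write a reaction energy of -48.6 kcal/mol in electronic energy between the separate, relaxed molecules of the two sides at ωB97X-D/def2-SVP//B3LYP-D3(BJ)/def2-SVP in the gas phase. The row ends with a reaction energy of -51.4 kcal/mol in electronic energy between the separate, relaxed molecules of the two sides at ωB97M-V/def2-TZVP//B3LYP-D3(BJ)/def2-SVP in the gas phase.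

Only now the shifts of the barrier. On the dispersion question, at B3LYP-D3(BJ)/def2-SVP, in electronic energy, the D3(BJ) dispersion term lowers the barrier, counted from the separated molecules, by 8.8 kcal/mol. Set against B3LYP-D3(BJ)/def2-SVP, PBE0-D3(BJ)/def2-SVP//B3LYP-D3(BJ)/def2-SVP moves the barrier, counted from the separated molecules, by 0.3 kcal/mol, which counts as about the same, both in electronic energy in the gas phase. Set against B3LYP-D3(BJ)/def2-SVP, ωB97X-D/def2-SVP//B3LYP-D3(BJ)/def2-SVP raises the barrier, counted from the separated molecules, by 5.0 kcal/mol, both in electronic energy in the gas phase. Set against B3LYP-D3(BJ)/def2-SVP, ωB97M-V/def2-TZVP//B3LYP-D3(BJ)/def2-SVP raises the barrier, counted from the separated molecules, by 5.2 kcal/mol, both in electronic energy in the gas phase.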